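`C[C:6](Cl)=[C:2]=O.CC(C(C)C)=[C:5]=[O:8]`

A methyl group and a chlorine atom sit on C6 of `C[C:6](Cl)=[C:2]=O`, and a methyl group and an isopropyl group sit on the carbon next to C5 of `CC(C(C)C)=[C:5]=[O:8]`; the two molecules join to `C/C(C(C)C)=[C:5]1\[C@@:6](C)(Cl)[C:2](=O)[O:8]1`. The step drawn here, read from left to right, is a [2+2] cycloaddition of two ketenes to a 4-alkylidene beta-lactone (the diketene type). In the chlorine-bearing ketene, C6 is doubly bonded to C2, and C2 is doubly bonded to an oxygen atom that carries no label. In its partner, C5 is doubly bonded to O8 on one side and to the carbon with the methyl and isopropyl groups on the other. C2 and C5 are the central carbons of the two ketenes, and neither bears any substituent beyond its two double bonds. Neither terminal carbon carries a hydrogen atom: each has two substituents, and chlorine stands on one ketene alone. Two bonds form between the molecules. C6-C5 forms between the chlorine-bearing carbon of one ketene and the central carbon of the other. C2-O8 forms between the central carbon of the chlorine-bearing ketene and the oxygen atom of its partner. Within the molecules, C6-C2 drops to a single bond, and C5-O8 drops to a single bond. New in the product is a four-membered ring of C5, C6, C2 and O8, in which O8 links C2 to C5. C6 now bears the methyl group, the chlorine atom, C2 and C5, and is drawn as a stereocentre with a defined configuration. C2 bears a carbonyl oxygen and is the carbonyl carbon of a ring ester, and C5 bears an exocyclic double bond to the carbon with the methyl and isopropyl groups, drawn with a defined geometry. B3LYP-D3(BJ)/def2-SVP for energies, geometries and harmonic frequencies alike, ideal gases at 298.15 K and 1 atm each; in this class two molecules meet at the saddle point, and barriers count from the separated molecules. From electronic to Gibbs free energy a barrier adds three changes: zero-point energy, thermal enthalpy, and entropy times minus the temperature. This reaction's barrier: 18.7 kcal/mol in electronic energy, 32.0 kcal/mol in free energy; the correction is +13.3 kcal/mol. Two molecules become one unit at the saddle point, so free motion turns into vibration: the entropy term alone comes to +13.2 kcal/mol. In the 272 reactions counted for this class the median correction is +14.0 kcal/mol, four in five from +13.1 kcal/mol to +14.9 kcal/mol; here it lies inside that range. Adding 14.0 kcal/mol to the electronic barrier of each of these reactions gave the one in free energy to within 0.9 kcal/mol in at least four cases in five: the margin to keep. Here: 32.7 kcal/mol by the sum, 32.0 kcal/mol by the calculation: 0.7 kcal/mol apart, inside the margin.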